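Start with what hangs on the atoms that react, as the drawing gives them: `FC(F)[C:9]#[N+:3][S-:8].COC(=O)[C:2]#[C:1]C(F)(F)F>>COC(=O)[c:2]1[c:9](C(F)F)[n:3][s:8][c:1]1C(F)(F)F`. As drawn, from left to right, this step is a 1,3-dipolar cycloaddition of a nitrile sulfide to an alkyne.

On the left stand two molecules. One is a three-atom chain of C9, N3 and S8, with C9 joined to N3 by a triple bond and N3 joined to S8 by a single bond. N3 carries the formal positive charge and S8 the formal negative charge. A difluoromethyl group sits on C9: its carbon bears two fluorines and one hydrogen. N3 and S8 bear no other group. The other molecule is an alkyne whose triple bond joins C2 and C1, with no hydrogen on either end. C2 bears a methyl ester group, attached through its carbonyl carbon, and C1 bears a trifluoromethyl group.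

On the right stands one molecule, an isothiazole: a five-membered ring made of C2, C9, N3, S8 and C1, with the nitrogen and the sulfur bonded to each other. Two new bonds close it. C9-C2 forms between the carbon end of the nitrile sulfide and the alkyne carbon with the ester. S8-C1 forms between the sulfur end and the alkyne carbon with the trifluoromethyl group. The ester on C2 now has the difluoromethyl-bearing C9 on one side and the trifluoromethyl-bearing C1 on the other. No two atoms bonded on the left are apart on the right. C9-N3 and C2-C1, triple bonds on the left, stand as ring bonds on the right. The product is drawn with no formal charges.

By reaction energy is meant the difference between the separate, relaxed molecules of the two sides; the comparison is of electronic energies in the gas phase; one set of geometries, optimised at B3LYP-D3(BJ)/def2-SVP, serves both levels. This step's reaction energy is -83.9 kcal/mol at B3LYP/def2-SVP and -93.4 kcal/mol at B3LYP-D3(BJ)/def2-SVP; that is a shift of -9.5 kcal/mol. For this class (396 counted steps), the median shift is -8.8 kcal/mol and eight of ten fall between -10.6 kcal/mol and -7.0 kcal/mol; among those counted, this step lies inside that span. For a further step in this class, its reaction energy at B3LYP/def2-SVP less 8.8 kcal/mol stands for the one at B3LYP-D3(BJ)/def2-SVP, allowing 1.8 kcal/mol, as far as that span reaches from the median; the margin is on the shift between the two levels alone, not on how accurate either level is. This step by the rule: -83.9 kcal/mol less 8.8 kcal/mol comes to -92.7 kcal/mol; at B3LYP-D3(BJ)/def2-SVP the calculation gives -93.4 kcal/mol; 0.7 kcal/mol apart, inside the margin.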